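`C[Si](C)(C)O[C@H:7]1[CH2:3][C:1](=O)[CH2:9]1`

A trimethylsilyloxy group sits on C7 of the four-membered ring, and C7 also carries one hydrogen. The ketone carbon C1 stands across the ring from C7, with the methylene carbons C3 and C9 between them. The step as drawn is `C[Si](C)(C)O[C@H:7]1[CH2:3][C:1](=O)[CH2:9]1>>C[Si](C)(C)O[CH:7]=[CH2:9].O=[C:1]=[CH2:3]`. The step drawn here, read from left to right, is a [2+2] cycloreversion of a cyclobutanone to a ketene and an alkene. Two ring bonds break, C3-C7 and C9-C1. C7-C9 and C3-C1 each rise to a double bond. The silyloxy group ends up on the alkene `C=CO[Si](C)(C)C`, and the other fragment is `C=C=O`.

The forecaster reasoned that the oxygen on C7 would ease the stretching of C3-C7. It thought that the ketone oxygen on C1 would help C9-C1 to part. The forecaster judged that this thermal ring opening would remain a demanding process with a highly distorted transition state. For the two sides of the reaction, it reasoned that the energy released on opening the ring would nearly balance the cost of making the ketene and losing two single bonds. It expected the oxygen on the new alkene to add some stabilisation, and it judged that the products would lie above the reactant.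

For the figures that follow, unless something else is named, an energy here is an electronic energy at ωB97M-V/def2-TZVP on geometries from B3LYP-D3(BJ)/def2-SVP in the gas phase, and a barrier is counted from the reactant at its lowest located minimum. The calculation arrives at a barrier in electronic energy above the reactant at its lowest located minimum at ωB97M-V/def2-TZVP//B3LYP-D3(BJ)/def2-SVP in the gas phase that comes to 44.9 kcal/mol. The blind forecast of 48.0 kcal/mol for the barrier in electronic energy above the reactant at its lowest located minimum at ωB97M-V/def2-TZVP//B3LYP-D3(BJ)/def2-SVP in the gas phase lies 3.1 kcal/mol over the calculated value. The two fragments, once apart, stand at a reaction energy of 24.8 kcal/mol in electronic energy between the separate, relaxed molecules of the two sides at ωB97M-V/def2-TZVP//B3LYP-D3(BJ)/def2-SVP in the gas phase. As for the energy of the two sides, the blind forecast of 8.0 kcal/mol for the reaction energy in electronic energy between the separate, relaxed molecules of the two sides at ωB97M-V/def2-TZVP//B3LYP-D3(BJ)/def2-SVP in the gas phase lies 16.8 kcal/mol under the calculated value.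

Now back to the saddle point. Zero-point energy is the vibrational energy that a molecule keeps even at absolute zero. Counting it in brings a barrier in electronic energy with zero-point energy above the reactant at its lowest located minimum at ωB97M-V/def2-TZVP//B3LYP-D3(BJ)/def2-SVP in the gas phase that comes to 43.2 kcal/mol. Enthalpy comes next, with a barrier in enthalpy above the reactant at its lowest located minimum at ωB97M-V/def2-TZVP//B3LYP-D3(BJ)/def2-SVP in the gas phase that comes to 43.3 kcal/mol. The harmonic treatment of free energy yields a barrier in free energy (harmonic, 1 atm) above the reactant at its lowest located minimum at ωB97M-V/def2-TZVP//B3LYP-D3(BJ)/def2-SVP in the gas phase that comes to 43.4 kcal/mol. Handling the low modes after Grimme brings a barrier in free energy (low modes after Grimme, 1 atm) above the reactant at its lowest located minimum at ωB97M-V/def2-TZVP//B3LYP-D3(BJ)/def2-SVP in the gas phase that comes to 43.1 kcal/mol. A change of standard state then leaves us with a barrier in free energy (low modes after Grimme, 1 M) above the reactant at its lowest located minimum at ωB97M-V/def2-TZVP//B3LYP-D3(BJ)/def2-SVP in the gas phase that comes to 43.1 kcal/mol.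

A separate starting point remains, and from it the step shows a barrier in electronic energy above the minimum at the reactant end of the path at ωB97M-V/def2-TZVP//B3LYP-D3(BJ)/def2-SVP in the gas phase that comes to 44.8 kcal/mol.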